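`O=C(Nc1ccc([N+](=O)[O-])cc1)[N:7]1[CH2:1][CH2:6][N:2]([C:4](CC2CCCCC2)=[O:8])[CH2:5][C@H:3]1[c:9]1ccccc1`

Start at the nitro group and walk inward. It sits on a benzene ring, and across that ring from it is a nitrogen with its hydrogen, bonded to a carbonyl carbon. That carbonyl belongs to a urea, and the urea's far nitrogen is N7, where the ring begins. From N7 the ring runs through C1, C6, N2, C5 and C3 and back to N7, with N7 and N2 facing each other across it.

What happens here is a piperazine ring passing out of its chair. The whole of C6-C1-N7-C3-C5-N2 takes part, and every side group rides along on it. C3 is the one ring carbon with a substituent: it is a stereocentre beside N7 and holds the phenyl group through C9. N2 carries the other acyl group. C4 is its carbonyl carbon, double-bonded to O8, and a methylene leads from C4 to a cyclohexane ring. Both ring nitrogens are therefore acylated.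

Energies and geometries rest on the neural network potential OrbMol v2.

Questions from the drawing: where does the phenyl on C3 point at the start, and what shape does the ring reach at the far end of the step? How deeply does the ring pucker along the way? Does N2 stay nearly flat, and does the amide at C4-N2 twist?

C9 on C3 is equatorial in the starting chair. A chair stands at the start and a twist-boat at the end. In the chair the ring's puckering amplitude is 0.57 Å, at the top of the barrier 0.58 Å, in the twist-boat 0.78 Å. At the top of the barrier the total of the bond angles around N2 comes to 360°; it is about 355° in the chair and about 355° in the twist-boat. At the top of the barrier the tilt about C4-N2, counted from flat, comes to about 5°.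

The potential aims to copy ωB97M-V/def2-TZVPD.

Now the energies: how tall is the barrier, and how do the two ends compare?

Gas-phase electronic energy is meant, counted from the first minimum, if nothing else is said.

The path crosses a saddle point 7.4 kcal/mol above the start in electronic energy, and the calculation gives 7.5 kcal/mol as the free energy of activation at 298 K (Grimme's treatment of low modes).

The path started from one initial conformer.

End minus start comes to 0.8 kcal/mol in electronic energy, and the two count as level. The free energy of the step at 298 K comes to 1.0 kcal/mol.

The step ends short of the other chair, which was not computed.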